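`CO[C@@H]1[C@@H]([N+](=O)[O-])[C@:7]2(C)[N:9]=[N:8][C@H:4]1[N:3]=[N:2]2`

Two bonds have to break, C7-N2 and N3-C4, in the step `CO[C@@H]1[C@@H]([N+](=O)[O-])[C@:7]2(C)[N:9]=[N:8][C@H:4]1[N:3]=[N:2]2>>CO[C@@H]1[C@@H]([N+](=O)[O-])[C:7](C)=[N:9][N:8]=[CH:4]1.[N:3]#[N:2]`. The step drawn here, read from left to right, is a retro-Diels-Alder loss of dinitrogen from the bicyclic adduct of an azine and an alkene. The reactant has a bicyclic skeleton with two bridgehead carbons, C7 and C4, joined by three bridges of two atoms each. One bridge is the nitrogen pair N2 and N3, double-bonded to each other; the second is the nitrogen pair N8 and N9, also double-bonded; the third is a pair of saturated carbons, one bearing a methoxy group and the other a nitro group. The bridgehead C7 carries a methyl group and is bonded to N2, N9 and the carbon bearing the nitro group. The bridgehead C4 carries a hydrogen and is bonded to N3, N8 and the carbon bearing the methoxy group. Both breaking bonds therefore run from a bridgehead into the same bridge, so N2 and N3 leave as one molecule of dinitrogen, `N#N`. What stays behind is the six-membered ring `CO[C@H]1[CH:4]=[N:8][N:9]=[C:7](C)[C@@H]1[N+](=O)[O-]`, built from C7, N9, N8, C4 and the two substituted carbons.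

In what follows, bond orders are Wiberg bond orders in the IAO basis. As drawn, C7-N9 rises to a double bond, C4-N8 rises to a double bond, N8-N9 drops to a single bond, and N2-N3 becomes a triple bond. No new pair of atoms is joined: the remaining changes are changes of bond order between atoms already bonded. The methyl, methoxy and nitro groups keep their bonds as drawn.

Further, energies are given in electronic energy at B3LYP-D3(BJ)/def2-SVP in the gas phase, unless something else is named, and a barrier is counted from the minimum at the reactant end of the path. The path runs in one stage. On the climb, the bonds to look at are C7-N2 and N3-C4. At 25% of the stretch of the path in which the bonds change the electronic energy at B3LYP-D3(BJ)/def2-SVP in the gas phase is 8.4 kcal/mol above the minimum at the reactant end of the path, with C7-N2 at 1.81 Å (bond order 0.60), N3-C4 at 1.73 Å (0.66). Where does the transition state lie? The transition state comes at 29% of the stretch of the path in which the bonds change. How high does it stand? The calculation gives an 8.7 kcal/mol barrier at B3LYP-D3(BJ)/def2-SVP in the gas phase, in electronic energy, above the minimum at the reactant end of the path, and beside it stands an 11.8 kcal/mol barrier at ωB97M-V/def2-TZVP//B3LYP-D3(BJ)/def2-SVP in the gas phase, in electronic energy, above the minimum at the reactant end of the path. How far have C7-N2 and N3-C4 gone at the transition state? The two breaking bonds have made 41% of their change in bond order at the transition state, on average: by that measure (under 40% early, over 60% late) it is central; where it lies on the way, in per cent of the stretch, is another measure.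

The atoms to look at next are C7 and C4, with N2 and N3 on the other side of the two breaking bonds. At 73% of the stretch of the path in which the bonds change the electronic energy at B3LYP-D3(BJ)/def2-SVP in the gas phase is 10.6 kcal/mol below the minimum at the reactant end of the path, with C7-N2 at 2.27 Å (bond order 0.11), N3-C4 at 2.22 Å (0.13). At 73% of that stretch the path is not yet at its end: the energy there lies 26.7 kcal/mol above the minimum at the product end of the path. For the step as a whole the calculation finds a reaction energy of -37.3 kcal/mol at B3LYP-D3(BJ)/def2-SVP in the gas phase, in electronic energy, between the minima at the two ends of the path.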